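`O=[C:3]([CH:2]=[N+:5]=[N-:9])[CH2:7]Cc1ccc(C(F)(F)F)cc1`

Groups first. C2 is the diazo carbon: it carries one hydrogen and the nitrogen pair N5 and N9, with the formal plus on N5 and the formal minus on N9. Right next to it stands C3, a carbonyl carbon with its oxygen. C3 has two carbon neighbours, C2 on one side and C7 on the other. C7 is a methylene. Its further neighbour is a second methylene, unlabelled, and that one carries a benzene ring with a trifluoromethyl group para to the chain. The ring and the trifluoromethyl group carry no labels, and no bond there changes. The whole reactant with its labels is `O=[C:3]([CH:2]=[N+:5]=[N-:9])[CH2:7]Cc1ccc(C(F)(F)F)cc1`.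

Now what happens at these atoms, written out as `O=[C:3]([CH:2]=[N+:5]=[N-:9])[CH2:7]Cc1ccc(C(F)(F)F)cc1>>[N:9]#[N:5].O=[C:3]=[CH:2][CH2:7]Cc1ccc(C(F)(F)F)cc1`. C2-N5 breaks, and the nitrogen pair leaves as `[N:9]#[N:5]`. N5-N9 rises to a triple bond. In the same step the methylene C7 moves over from the carbonyl carbon to the diazo carbon: C7-C3 breaks and C7-C2 forms. C3-C2 rises to a double bond.

Where everything ends up: the organic product is the ketene `O=[C:3]=[CH:2][CH2:7]Cc1ccc(C(F)(F)F)cc1`. C3 keeps its oxygen and is now the central carbon of the ketene unit. C2 keeps its hydrogen and now holds C7. C7 keeps its unlabelled methylene neighbour, so the entire chain with the benzene ring hangs on C2 in the product. All the formal charges of the diazo unit are gone in the two drawn products, which are both neutral. The trifluoromethyl group stays on the ring, para to the chain, in `O=C=CCCc1ccc(C(F)(F)F)cc1`.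

As drawn, this reaction is a Wolff rearrangement; a card of that class is counted over 56 such reactions that we have computed ourselves, each with a path that joins its two ends; all of them start from a diazoketone in which a primary carbon shifts (Wolff); this reaction, of which the same holds, is not among them. At ωB97M-V/def2-TZVP//B3LYP-D3(BJ)/def2-SVP in the gas phase, all energies are electronic; a barrier counts from the minimum at the reactant end of the path. Eight of ten barriers of the card lie between 33.0 kcal/mol and 36.1 kcal/mol; the median, 34.0 kcal/mol, is the estimate for this reaction. How far such an estimate carries, the members show: left out in turn and given the median of the others, they are missed by 1.0 kcal/mol on the mean; for 88% of them the estimate lies within two kcal/mol. Computed for this reaction itself, the barrier is 33.1 kcal/mol. This barrier lies at the lower edge of the span in which eight of ten of the card's barriers lie. The estimate missed by 0.9 kcal/mol, too high; that is about as large as the card's mean error of 1.0 kcal/mol. At the saddle point, C7-C2 measures 2.20 Å to 2.24 Å in eight of ten of the card's reactions; the estimate, their median, is 2.22 Å, the calculated length 2.22 Å, 0.00 Å apart; C7-C3 measures 1.59 Å to 1.64 Å in eight of ten of the card's reactions; the estimate, their median, is 1.60 Å, the calculated length 1.59 Å, 0.01 Å apart; C2-N5 measures 2.11 Å to 2.23 Å in eight of ten of the card's reactions; the estimate, their median, is 2.19 Å, the calculated length 2.21 Å, 0.02 Å apart. Judged by how far the bond changes have come, the transition state is early.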